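I start with what sits on the reacting atoms. One molecule is `c1ccc([N+:6](=[CH2:2])[O-:3])cc1`. C2 carries two hydrogens and is double-bonded to N6. N6 carries the phenyl group and O3, with a formal positive charge on N6 and a formal negative charge on O3. The other molecule is `CS[C:5]#[CH:7]`. C5 carries the methylthio group through sulfur. C7 carries one hydrogen. C5 and C7 share a triple bond.

C2 and O3 are the two ends of one molecule, and C5 and C7 are the two ends of the other. The ends can pair in two ways, and I write both down. One way is `c1ccc([N+:6](=[CH2:2])[O-:3])cc1.CS[C:5]#[CH:7]>>CS[C:5]1=[CH:7][O:3][N:6](c2ccccc2)[CH2:2]1`. Here C2-C5 forms and O3-C7 forms. The carbon with the methylthio group ends up bonded to carbon, and this is the substituted carbon at carbon path. The other way is `c1ccc([N+:6](=[CH2:2])[O-:3])cc1.CS[C:5]#[CH:7]>>CS[C:5]1=[CH:7][CH2:2][N:6](c2ccccc2)[O:3]1`. Here C2-C7 forms and O3-C5 forms. The carbon with the methylthio group ends up bonded to oxygen, and this is the substituted carbon at oxygen path. Both products are five-membered rings. On each path C2-N6 drops to a single bond and C5-C7 drops to a double bond.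

Now for what one would expect from the structures alone. The forecaster reasoned that the sulfur lone pair would push electron density onto C7. It reasoned that C5 would then carry partial positive character and would accept O3. The forecaster reasoned that C2 would be the electrophilic end of its molecule and O3 the nucleophilic end. It thought that this electronic match would pair C2 with C7 and O3 with C5. The forecaster argued that the substituted carbon at carbon path would also bring the methylthio group into contact with the phenyl group on nitrogen. The forecaster expected that the substituted carbon at oxygen path would have the lower barrier.

Energies come next, and the level is ωB97M-V/def2-TZVP//B3LYP-D3(BJ)/def2-SVP in the gas phase, the energies are given in electronic energy and a barrier is counted from the separated molecules, unless something else is named. As for the barriers, the blind forecast that the substituted carbon at oxygen path would have the lower barrier does not hold: the barrier in electronic energy above the separated molecules at ωB97M-V/def2-TZVP//B3LYP-D3(BJ)/def2-SVP in the gas phase on the substituted carbon at oxygen path, 8.6 kcal/mol, and that on the substituted carbon at carbon path, 8.0 kcal/mol, are about the same.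

Now I walk each path to its saddle point. On both, the reacting atoms form a ring of five atoms. On the substituted carbon at carbon path the optimised structure shows lengths of 2.27 Å for C2-C5 and 2.11 Å for O3-C7 at the transition state of the substituted carbon at carbon path. For how far each bond has come, bond orders are Wiberg bond orders in the IAO basis, at B3LYP-D3(BJ)/def2-SVP. C2-C5 has made 29% of its change in bond order at the transition state of the substituted carbon at carbon path, and O3-C7 has made 29% of its change in bond order. At the transition state of the substituted carbon at carbon path, O3-C7 and C2-C5 are about equally far along.

I turn to the substituted carbon at oxygen path, where the optimised structure shows lengths of 2.17 Å for C2-C7 and 2.34 Å for O3-C5 at the transition state of the substituted carbon at oxygen path. C2-C7 has made 33% of its change in bond order, and O3-C5 has made 21% of its change in bond order. I place both saddle points on their paths: the transition state is early in both paths.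

Now I set the two barriers side by side. The barrier in electronic energy above the separated molecules at ωB97M-V/def2-TZVP//B3LYP-D3(BJ)/def2-SVP in the gas phase of the substituted carbon at carbon path and that of the substituted carbon at oxygen path lie 0.6 kcal/mol apart, which counts as about the same. I commit to this much: the substituted carbon at carbon path and the substituted carbon at oxygen path lie too close to name a winner. One more comparison of barriers remains. The barrier in electronic energy above the separated molecules at B3LYP-D3(BJ)/def2-SVP in the gas phase on the substituted carbon at oxygen path, 2.7 kcal/mol, and that on the substituted carbon at carbon path, 3.1 kcal/mol, are about the same. I move on to the two ring products. The reaction energy in electronic energy between the separate, relaxed molecules of the two sides at ωB97M-V/def2-TZVP//B3LYP-D3(BJ)/def2-SVP in the gas phase on the substituted carbon at oxygen path, -54.7 kcal/mol, is lower than that on the substituted carbon at carbon path, -53.2 kcal/mol.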